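`Fc1cc(F)cc([C:2]2=[CH:8][CH2:9]O[CH2:7]2)c1`

Look at the drawing with me. The ring has five members, one of them an oxygen. C7 and C9 flank that oxygen, and each carries its hydrogens, H7 on C7 and H9 on C9. C2 and C8 share the double bond, and C2 bears the phenyl ring with its two fluorines.

Here is the step: `Fc1cc(F)cc([C:2]2=[CH:8][CH2:9]O[CH2:7]2)c1>>Fc1cc(F)cc(-[c:2]2[cH:8][cH:9]o[cH:7]2)c1.[H][H]`. The step drawn here, read from left to right, is a loss of dihydrogen from a five-membered ring (a 1,4-elimination across the ring).

What has to change? H9-C9 and C7-H7 break, and H9-H7 forms. C8-C2 drops to a single bond, while C9-C8 and C2-C7 rise to double bonds.

How costly should that be? The forecaster reasoned that two strong bonds to hydrogen would have to stretch a long way before any payback arrived. It expected the oxygen bridge to force the two hydrogens to bend toward each other, and that should add a little to the barrier. The forecaster judged the fluorinated ring a spectator, for the most part. The forecaster reasoned that two bonds to hydrogen traded for one would cost energy, and it thought the new ring would repay only part of that. The reaction should therefore be clearly uphill. The forecaster judged the barrier to stand above that reaction energy.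

Now for the numbers, and first the convention. Barriers are counted from the reactant at its lowest located minimum; unless something else is named they are given in electronic energy, in the gas phase, at ωB97M-V/def2-TZVP//B3LYP-D3(BJ)/def2-SVP.

How high is the climb? The calculation gives a 54.1 kcal/mol barrier in electronic energy above the reactant at its lowest located minimum at ωB97M-V/def2-TZVP//B3LYP-D3(BJ)/def2-SVP in the gas phase. The blind forecast of 52.0 kcal/mol for the barrier in electronic energy above the reactant at its lowest located minimum at ωB97M-V/def2-TZVP//B3LYP-D3(BJ)/def2-SVP in the gas phase came out 2.1 kcal/mol too low.

What happens once the vibrations count? Their zero-point energy comes first. You now have a 49.5 kcal/mol barrier in electronic energy with zero-point energy above the reactant at its lowest located minimum at ωB97M-V/def2-TZVP//B3LYP-D3(BJ)/def2-SVP in the gas phase.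

Next comes enthalpy. That stage leaves you with a 49.0 kcal/mol barrier in enthalpy above the reactant at its lowest located minimum at ωB97M-V/def2-TZVP//B3LYP-D3(BJ)/def2-SVP in the gas phase.

And free energy? Here you meet a 50.3 kcal/mol barrier in free energy (harmonic, 1 atm) above the reactant at its lowest located minimum at ωB97M-V/def2-TZVP//B3LYP-D3(BJ)/def2-SVP in the gas phase. Change the standard state and you read a 50.3 kcal/mol barrier in free energy (harmonic, 1 M) above the reactant at its lowest located minimum at ωB97M-V/def2-TZVP//B3LYP-D3(BJ)/def2-SVP in the gas phase.

What about the soft vibrations? The treatment of low modes after Grimme gives each vibration an entropy between that of a harmonic oscillator and that of a free rotor, closer to the rotor the softer the vibration, while zero-point energy and enthalpy stay harmonic. With that treatment you find a 50.2 kcal/mol barrier in free energy (low modes after Grimme, 1 atm) above the reactant at its lowest located minimum at ωB97M-V/def2-TZVP//B3LYP-D3(BJ)/def2-SVP in the gas phase. Its counterpart for the other standard state is a 50.2 kcal/mol barrier in free energy (low modes after Grimme, 1 M) above the reactant at its lowest located minimum at ωB97M-V/def2-TZVP//B3LYP-D3(BJ)/def2-SVP in the gas phase.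

Where does the count begin? The minimum at the reactant end of the path is a starting point of its own. From there you get a 54.1 kcal/mol barrier in electronic energy above the minimum at the reactant end of the path at ωB97M-V/def2-TZVP//B3LYP-D3(BJ)/def2-SVP in the gas phase.

So where does the step lead? It ends with a reaction energy of 13.7 kcal/mol in electronic energy between the minima at the two ends of the path at ωB97M-V/def2-TZVP//B3LYP-D3(BJ)/def2-SVP in the gas phase. The same two ends also carry a reaction energy of 12.4 kcal/mol in electronic energy between the minima at the two ends of the path at B3LYP-D3(BJ)/def2-SVP in the gas phase.

Now let the two sides relax as separate molecules. That yields a reaction energy of 14.7 kcal/mol in electronic energy between the separate, relaxed molecules of the two sides at ωB97M-V/def2-TZVP//B3LYP-D3(BJ)/def2-SVP in the gas phase. The blind forecast of 14.0 kcal/mol for the reaction energy in electronic energy between the separate, relaxed molecules of the two sides at ωB97M-V/def2-TZVP//B3LYP-D3(BJ)/def2-SVP in the gas phase came out 0.7 kcal/mol too low, which counts as a hit.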